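A: Which bonds have to be made and broken in `C[C:8]#[N+:2][N-:3][C:1](c1ccncc1)=[O:4]>>C[c:8]1[n:2][n:3][c:1](-c2ccncc2)[o:4]1`, named by their atom labels?

B: The step drawn here, read from left to right, is a ring closure of an N-acyl nitrile imine to a 1,3,4-oxadiazole. Take the bonds one at a time. The one bond that has to be made is C8-O4, which is new on the product side. No bond has to be broken: nothing on the left is cut apart, and the other changes are changes of drawn bond type. The left side is an open chain running through C8, N2, N3, C1 and O4. C8 carries a methyl group and is triply bonded to N2. N2 bears a formal positive charge, and N3, its neighbour, bears a formal negative charge. C1 is a carbonyl carbon, doubly bonded to O4, and it carries a pyridyl group joined through the ring carbon para to the pyridine nitrogen. On the right side, C8-N2 is drawn as a double bond, N3-C1 rises to a double bond, and C1-O4 drops to a single bond. C8 has two neighbours on the left, the methyl carbon and N2, and three on the right, with O4 as the third. The product is a neutral molecule with a five-membered ring of two carbons, two nitrogens and one oxygen.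

Reaction energies are differences between the reactant and the product, each at its lowest located minimum; one set of geometries, optimised at B3LYP-D3(BJ)/def2-SVP, serves both levels; the energies are electronic, in the gas phase. This step's reaction energy reads -30.9 kcal/mol at B3LYP/def2-SVP and -31.4 kcal/mol at B3LYP-D3(BJ)/def2-SVP: the reaction energy shifts by -0.5 kcal/mol. In this class, with 134 steps counted, the shift has a median of -0.9 kcal/mol, eight of ten from -1.0 kcal/mol to -0.5 kcal/mol; this step is among those counted and lies at the upper end of that span. As to a further step of the class, the class's rule gives its reaction energy at B3LYP-D3(BJ)/def2-SVP as the one at B3LYP/def2-SVP less 0.9 kcal/mol, allowing 0.4 kcal/mol, that span's farthest reach from its median; the margin is on the shift between the two levels alone, not on how accurate either level is. On this step: -30.9 kcal/mol less 0.9 kcal/mol gives -31.8 kcal/mol; at B3LYP-D3(BJ)/def2-SVP the calculation gives -31.4 kcal/mol; 0.4 kcal/mol apart, inside the margin. With the geometries unchanged, a better level, ωB97M-V/def2-TZVP, gives this step a reaction energy of -39.6 kcal/mol.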